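On seeing `[N:3](=C(N)N)[CH:2]CCNC(=O)N1CCC(CC1)c1n(nc(c1)-c1cccc(c1Cl)Cl)C.N#C[CH:9]=[CH2:1]>>N1(C(NCC[C@@H:2]([N:3]=C(N)N)[CH2:1][CH:9]C#N)=O)CCC(c2cc(nn2C)-c2c(c(ccc2)Cl)Cl)CC1` the forecaster thought of an attack by the radical at C2 on the unsubstituted terminal carbon C1. The step is an addition of a carbon radical to an alkene bearing an acceptor group. In the substrate C2 is bonded to N3 of the guanidine unit, and a chain joins C2 to the remainder of the molecule. The acrylonitrile offers C1 as its methylene end and C9 as the carbon bearing the cyano group. C2-C1 forms in this step and C1-C9 drops to a single bond, and the radical carbon of the product is C9.

The forecaster judged the radical at C2 to be nucleophilic. It reasoned that the cyano group would lower the acceptor orbital of the alkene. It also reasoned that delocalisation into N3 and the adjacent carbon-nitrogen double bond should stabilise the radical somewhat. Addition would give up that stabilisation, so the barrier should exceed that of a plain alkyl radical. The forecaster expected a clearly exothermic step, since a sigma bond would replace a pi bond and the product radical should itself be stabilised. An early transition state with a long forming bond should go with that. The forecaster assumed that the two partners would lie bound by dispersion and possibly by weak contacts between the guanidine hydrogens and the cyano group. Loosening those contacts might cost extra energy, and tightening of soft intermolecular modes should add a further amount to the free energy.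

For the numbers that come next, energies are gas-phase free energy (low modes treated after Grimme, at 298 K and 1 atm), counted from the two partners' complex. Structures and energies rest on OrbMol v2, which is a neural network potential. The computation shows an 8.0 kcal/mol barrier. The blind forecast of 9.5 kcal/mol for the barrier ended up 1.5 kcal/mol too high. For the overall step the computed energies place a -11.5 kcal/mol reaction energy from one end of the path to the other. One arrangement and conformer of the partners was followed, and a lower one is not ruled out.

Now the geometry. The alkene bond of the acrylonitrile appears as a C1-C9 distance of 1.33 Å at the start of the path, a C1-C9 distance of 1.37 Å at the saddle and a C1-C9 distance of 1.49 Å at the path's end. On the nitrogen side of the radical carbon, the optimised structures have C2-N3 of length 1.36 Å at the path's reactant end, a C2-N3 distance of 1.37 Å in the transition state and a C2-N3 distance of 1.45 Å at the path's product end. For the two carbons that become bonded, the product structure has C2-C1 at 1.55 Å at the end of the path. The saddle point shows a C2-C1 length of 2.22 Å in the transition structure. The forecast of 2.30 Å for C2-C1 lay 0.08 Å too long. The potential was fitted to ωB97M-V with def2-TZVPD.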